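The bonds to be made and broken come straight off the drawn reaction, `COc1ccccc1[N:2]=[N+:7]=[N-:5].C[C:1]#[C:9]Br>>COc1ccccc1-[n:2]1[n:7][n:5][c:9](Br)[c:1]1C`: N2-C1 and N5-C9 are the new bonds, and the step breaks none outright. As drawn, from left to right, this step is a 1,3-dipolar cycloaddition of an azide to an alkyne.

Start with the left-hand molecule. It is an aryl azide: a benzene ring carrying a chain of three nitrogens, N2, N7 and N5, with N2 attached to a ring carbon. N7, in the middle of the chain, bears the formal plus charge, and N5, at the open end, bears the formal minus charge. The benzene ring also carries a methoxy group, on the carbon next to the one that holds N2.

The right-hand molecule is a small alkyne, with C1 and C9 joined by the triple bond. C1 bears a methyl group and C9 bears a bromine atom, so neither alkyne carbon has a hydrogen on it.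

Now put the two molecules side by side, atom by atom. N2 is joined to C1 and N5 is joined to C9, so a ring closes. As drawn, the methyl end of the alkyne meets the nitrogen that carries the aryl group, and the bromine end meets the open end of the azide chain, where N5 carries no group at all.

Three nitrogens of the azide and two carbons of the alkyne make up the five-membered triazole ring of the product. Every atom of both molecules stays in that product, and nothing leaves.

Three bonds already present, N2-N7, N7-N5 and C1-C9, stay in the molecule, each giving up bond order as it becomes part of the aromatic triazole ring. The formal charges on N7 and N5 are gone in the product as drawn.

Around the finished ring, the groups stand on three neighbouring atoms: the methoxy-bearing aryl group on N2, the methyl group on C1 and the bromine atom on C9. N7 and N5 carry no group.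

How far a bond has come means the share that it has made of its change in Wiberg bond order between the path's two ends; energies are electronic, at B3LYP-D3(BJ)/def2-SVP, in the gas phase, counted from the complex of the two partners. The barrier comes to 23.8 kcal/mol, the reaction energy to -65.1 kcal/mol. The saddle point in numbers: N2-C1 2.25 Å (bond order 0.24) and N5-C9 2.16 Å (bond order 0.30). 21%: so far, on the mean, the two forming bonds have come at the saddle point; over 145 steps of the class, computed alike, the median is 22%, and the middle eight tenths run from 21% to 24%: this step lies at the lower edge of that span, within a point of its end. Halved at the median of their reaction energies, -66.6 kcal/mol, these steps show a median of 21% at the saddle points of the more downhill half and of 22% in the other half: within a point of each other: in this class the two halves do not part; this step is of the less downhill half. The 87 classes computed alike, cut in three by their median reaction energies: in the most downhill third (-107.9 kcal/mol to -31.5 kcal/mol) the classes' saddle points lie at a median of 27%, in the middle third at 39%, in the third at the uphill end (-9.5 kcal/mol to +39.7 kcal/mol) at 51%; this step's class, at -66.6 kcal/mol, is of the first third; for related steps textbooks know this direction, the more downhill the earlier the saddle point, as the Hammond postulate. A next step of this step's class has 2 points to allow for around the class's median: eight of ten or more of its steps keep within that.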